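The alkyne `[CH:9]#[C:3]c1cccc(OC)c1` has two reacting carbons with different neighbours: C9 is the terminal carbon and bears one hydrogen, while C3 is joined directly to a benzene ring. That ring carries a methoxy group meta to the alkyne. The partner `[BH:2]1OCCO1` is a five-membered ring of one boron, two oxygens and two methylene carbons, with the methylene pair bridging the oxygens. B2 bears H2 and the two ring oxygens. The whole step, with its reacting atoms labelled, is `COc1cccc([C:3]#[CH:9])c1.C1CO[BH:2]O1>>COc1cccc(/[CH:3]=[CH:9]/[B:2]2OCCO2)c1`. The step drawn here, read from left to right, is a hydroboration of an alkyne by a free monomeric borane, boron and hydrogen adding to one side over four centres. One molecule of each partner goes in, and one molecule comes out. Two bonds form and one breaks. C9-B2 is the new bond from boron to the terminal carbon. C3-H2 is the new bond from the carbon on the benzene ring to the hydrogen that came from boron. B2-H2 breaks. The product `COc1cccc(/[CH:3]=[CH:9]/[B:2]2OCCO2)c1` is an alkene: C9-C3 is a double bond where the alkyne had a triple bond, and the benzene ring on C3 stands trans to the boron ring on C9. C3 and C9 now bear one hydrogen each, and B2 now bears C9 and the two ring oxygens. Gas phase, electronic energies, barriers from the separated molecules; the geometries come from B3LYP-D3(BJ)/def2-SVP. The barrier of this step: 35.3 kcal/mol at M06-2X/def2-TZVP; 34.2 kcal/mol at ωB97M-V/def2-TZVP; the move, -1.1 kcal/mol. The class's own record, 126 steps computed alike: a median move of -0.7 kcal/mol, eight of ten from -1.6 kcal/mol to -0.2 kcal/mol: this step lies inside that span. The allowance is larger than the size of the class's median move, -0.7 kcal/mol, and carries more weight; take the barrier at M06-2X/def2-TZVP of a next step computed alike and add the median of its class; the barrier at ωB97M-V/def2-TZVP should lie within 0.9 kcal/mol of that: eight of ten or more of the steps counted came within the allowance. This step's own barriers, 35.3 kcal/mol at M06-2X/def2-TZVP and 34.2 kcal/mol at ωB97M-V/def2-TZVP, differ by 1.1 kcal/mol; once the median is added the distance is 0.4 kcal/mol (the sum: 34.6 kcal/mol): within the allowance. This step is itself among the 126 steps counted.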